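The forecaster could see the two drawn structures, the list of bonds that change, and what was asked. It could see no energy, no distance and no bond order from any calculation.

What do the drawings show? The reactant `C[C:7](=[N:6]/N)/[C:5](C)=[CH:8]/N` is a chain of four reacting atoms, N6, C7, C5 and C8, with a methyl group on C7, a methyl group on C5, an amino group on C8 and an amino group on N6. In the product `C[C:7]12[N:6](N)[C:5]1(C)[CH:8]2N` two new single bonds tie this chain up. C7-C8 forms and C5-N6 forms. The two double bonds of the chain are drawn as single bonds in the product, and the reacting atoms make a ring of four atoms at the saddle point. The product holds two three-membered rings that share the bond between C5 and C7.

How high should the climb be? The forecaster reasoned, mistakenly, that both new bonds would have to reach across the diagonals of a four-membered ring; they are sides of that ring, and the bond across it is the existing C5-C7. It reasoned that the product would give up the conjugation of the chain and would carry two small fused rings. The forward step was therefore expected to be steeply uphill with a barrier above that of ordinary pericyclic steps. The forecaster thought that the methyl and amino groups could soften the cost of breaking the two double bonds, and it expected from them only a slight lowering of the barrier.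

Where on the path should the saddle point lie? The forecaster argued that a strongly endothermic step should have a transition state that looks like the product. Both new bonds were expected to be advanced there but still incomplete.

Which distances should go with that? The forecaster expected the closure to nitrogen to run ahead of the closure between the two carbons. It reasoned that the lone pair on nitrogen would assist the first and that the second approach would be the harder one. The two contacts should then be of like length, with the one to nitrogen expected to be the shorter.

Now the geometry of the calculation. The saddle point shows lengths of 1.50 Å for C7-C8 and 2.16 Å for C5-N6 at the transition state. For reference, the product has C7-C8 measuring 1.51 Å at the product end of the path and C5-N6 measuring 1.45 Å.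

How far has each bond come? A word on the scheme: bond orders are Wiberg bond orders in the IAO basis and charges are IAO charges, at B3LYP-D3(BJ)/def2-SVP. By that count, C7-C8 has made 100% of its change in bond order at the transition state, and C5-N6 has made 31% of its change in bond order. The guess that the closure to nitrogen would run ahead, with the shorter of two contacts of like length, did not hold. The calculation gives a synchronicity of 0.48 at the transition state.

What does the step cost? On conventions: unless something else is named, an energy here is an electronic energy at M06-2X/def2-TZVP on geometries from B3LYP-D3(BJ)/def2-SVP in the gas phase, and a barrier is counted from the minimum at the reactant end of the path. The calculation gives an 85.4 kcal/mol barrier in electronic energy above the minimum at the reactant end of the path at M06-2X/def2-TZVP//B3LYP-D3(BJ)/def2-SVP in the gas phase. For the step as a whole it gives a reaction energy of 41.3 kcal/mol in electronic energy between the minima at the two ends of the path at M06-2X/def2-TZVP//B3LYP-D3(BJ)/def2-SVP in the gas phase.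

The guesses can now be taken one at a time. On the height: the blind forecast of 62.0 kcal/mol for the barrier in electronic energy above the minimum at the reactant end of the path at M06-2X/def2-TZVP//B3LYP-D3(BJ)/def2-SVP in the gas phase came out 23.4 kcal/mol too low.

On the place of the saddle point along the path: the blind forecast that the transition state would be late holds: the saddle point is late.

On the carbon-carbon contact: the blind forecast of 2.15 Å for C7-C8 at the transition state came out 0.65 Å too long.

On the contact to nitrogen: the forecast of 2.02 Å for C5-N6 came out 0.14 Å too short, which counts as a hit.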